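`NC(C=O)[CH:3]=[O:7].[H][H]`

To make: C3-Ha and O7-Hb. To break: Hb-Ha. The whole step as drawn: `NC(C=O)[CH:3]=[O:7].[H][H]>>NC(C=O)[CH2:3][OH:7]`. Steps of two public data sets, computed anew, with the same pattern of forming, breaking and order-changing bonds between the same elements make up its class.

Two molecules go in, `NC(C=O)[CH:3]=[O:7]` and molecular hydrogen, `[H][H]`. The organic one is an open chain of three carbons with no ring anywhere in it and no formal charge. Its middle carbon carries an amino group, one hydrogen and two formyl groups. Only one of those formyl groups takes part: the one with C3 as its carbon and O7 as its oxygen. The second formyl group and the amino group stand on the middle carbon on both sides of the arrow, with the same bonds as drawn. In the reactant, C3 bears one hydrogen, the middle carbon and a double bond to O7, and O7 bears nothing except C3. The hydrogen molecule is Hb and Ha joined by a single bond, with no other atom on either end.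

In this one step, Hb-Ha breaks, Ha goes to the carbon end of the carbonyl group and Hb goes to the oxygen end. C3-O7 drops to a single bond. At the saddle point the reacting atoms form a ring of four atoms: C3, O7, Hb and Ha.

The product is `NC(C=O)[CH2:3][OH:7]`. New in it are C3-Ha and O7-Hb: C3 now bears two hydrogens, and O7 is the oxygen of a hydroxyl group. The middle carbon now carries four different groups, and the drawing gives it no stereochemistry.

Electronic energies in the gas phase, barriers from the separated molecules; both levels on geometries from B3LYP-D3(BJ)/def2-SVP. This step's barrier is 67.6 kcal/mol at B3LYP/def2-SVP and 65.9 kcal/mol at B3LYP-D3(BJ)/def2-SVP: it moves by -1.7 kcal/mol. Eight of ten of the 44 steps of its class computed alike show a move between -2.7 kcal/mol and -1.7 kcal/mol, with a median of -2.2 kcal/mol: this step lies at the upper edge of that span. In eight of ten or more of these steps the class's median, added to the barrier at B3LYP/def2-SVP, gave the barrier at B3LYP-D3(BJ)/def2-SVP to within 0.5 kcal/mol: on a next step of the class computed alike allow for that much. This step's own sum, 65.4 kcal/mol, misses its barrier at B3LYP-D3(BJ)/def2-SVP by 0.5 kcal/mol: within the allowance; without the median added the miss is 1.7 kcal/mol; this step is itself among the 44 steps counted.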